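`CC[C:7](C)=[N+:4]=[N-:9].CS[CH:2]=[CH2:5]`

Five atoms carry the whole change: C7, N4 and N9 of the diazo compound `CC[C:7](C)=[N+:4]=[N-:9]`, and C2 and C5 of the vinyl sulfide `CS[CH:2]=[CH2:5]`. At the transition state these reacting atoms form a ring of five atoms. C7 bears an ethyl and a methyl group, C2 bears the methylsulfanyl group, and C5 is an unsubstituted methylene end. Two bonds form: C7-C5 closes between the two carbon ends, and N9-C2 forms between the terminal nitrogen and the sulfur-bearing carbon. C5-C2 drops to a single bond, and C7-N4 drops to a single bond as well. The product is `CC[C@:7]1(C)[N:4]=[N:9][C@@H:2](SC)[CH2:5]1`, a five-membered ring in which the two nitrogen atoms remain joined by a double bond.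

One saddle point lies between the partners and this ring. How high is it, and from which starting point is the height counted? How does the value depend on the level at which the energy is evaluated, and on the medium?

A convention comes before any value: unless something else is named, an energy here is an electronic energy at ωB97M-V/def2-TZVP on geometries from B3LYP-D3(BJ)/def2-SVP in the gas phase, and a barrier is counted from the separated molecules. On that convention the cycloaddition has a barrier of 10.7 kcal/mol in electronic energy above the separated molecules at ωB97M-V/def2-TZVP//B3LYP-D3(BJ)/def2-SVP in the gas phase.

Is there a second starting point for the count? The same saddle point also corresponds to a barrier of 15.6 kcal/mol in electronic energy above the complex of the two partners at ωB97M-V/def2-TZVP//B3LYP-D3(BJ)/def2-SVP in the gas phase. How far apart do the two zeros lie? In the calculation, counted from the complex of the two partners the barrier in electronic energy at B3LYP-D3(BJ)/def2-SVP in the gas phase is 7.1 kcal/mol higher than counted from the separated molecules. The depth of the complex is no sharp number here: in a double-zeta basis close partners borrow each other's basis functions, and that lowers both the complex and the transition state by a few kcal/mol against the separated molecules.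

Next comes the level of theory: with the saddle point and the minima on both sides kept as optimised at B3LYP-D3(BJ)/def2-SVP, the barrier in electronic energy above the separated molecules in the gas phase comes to 7.0 kcal/mol at B3LYP-D3(BJ)/def2-SVP, 14.3 kcal/mol at B3LYP/6-31G(d), 12.3 kcal/mol at M06-2X/def2-TZVP, 8.6 kcal/mol at PBE0-D3(BJ)/def2-TZVP and 10.7 kcal/mol at ωB97M-V/def2-TZVP. What shift does each change of level bring? For the first change, going from B3LYP-D3(BJ)/def2-SVP to B3LYP/6-31G(d)//B3LYP-D3(BJ)/def2-SVP, in electronic energy in the gas phase, raises the barrier, counted from the separated molecules, by 7.2 kcal/mol. For the second, going from B3LYP-D3(BJ)/def2-SVP to M06-2X/def2-TZVP//B3LYP-D3(BJ)/def2-SVP, in electronic energy in the gas phase, raises the barrier, counted from the separated molecules, by 5.2 kcal/mol. For the third, going from B3LYP-D3(BJ)/def2-SVP to PBE0-D3(BJ)/def2-TZVP//B3LYP-D3(BJ)/def2-SVP, in electronic energy in the gas phase, raises the barrier, counted from the separated molecules, by 1.6 kcal/mol.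

The medium is the remaining variable, and two solvents are each treated with two continuum models. For acetonitrile in the first model, going from the gas phase to a conductor-like polarizable continuum model of acetonitrile at B3LYP-D3(BJ)/def2-SVP, in electronic energy, raises the barrier, counted from the separated molecules, by 1.2 kcal/mol. In the second model, going from the gas phase to the SMD (solvation model based on density) continuum model of acetonitrile at B3LYP-D3(BJ)/def2-SVP, in electronic energy, moves the barrier, counted from the separated molecules, by 0.8 kcal/mol, which counts as about the same. For toluene, going from the gas phase to a conductor-like polarizable continuum model of toluene at B3LYP-D3(BJ)/def2-SVP, in electronic energy, moves the barrier, counted from the separated molecules, by 0.6 kcal/mol, which counts as about the same. Finally, going from the gas phase to the SMD (solvation model based on density) continuum model of toluene at B3LYP-D3(BJ)/def2-SVP, in electronic energy, moves the barrier, counted from the separated molecules, by 0.5 kcal/mol, which counts as about the same.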